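Question: how far does the barrier of this step differ from level to level of theory, when its saddle point and the minima on both sides were optimised at one level alone?

The structures as drawn are `CCC[C:9]#[N+:1][N-:6]C.FC(F)(F)[C:8]#[N:3]>>CCC[c:9]1[n:1][n:6](C)[c:8](C(F)(F)F)[n:3]1`. On the left-hand reactant, C9 carries a propyl chain and is joined by a drawn triple bond to N1, which bears the formal positive charge. N1 is bonded to N6, which bears the formal negative charge and a methyl group. On the right-hand reactant, C8 carries the trifluoromethyl group and is joined by a drawn triple bond to N3. Two bonds must form, C9-N3 and N6-C8. They close a five-membered ring of C9, N1, N6, C8 and N3, and the propyl, methyl and trifluoromethyl groups stay on their atoms in the product.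

As drawn, from left to right, this step is a 1,3-dipolar cycloaddition of a nitrile imine to a cyano group.

The saddle point and the minima on both sides were optimised at B3LYP-D3(BJ)/def2-SVP, and each further level is a single point on those structures. Here the level is B3LYP-D3(BJ)/def2-SVP in the gas phase, energies are told in electronic energy and a barrier is measured from the complex of the two partners, save where something else is named. How high is the saddle point at the geometry's own level? What energy separates the two ends of the path? And how far does each further level stand from these values?

The calculation gives a barrier of 4.2 kcal/mol at B3LYP-D3(BJ)/def2-SVP in the gas phase, in electronic energy, above the complex of the two partners. The whole path comes to a reaction energy of -84.6 kcal/mol at B3LYP-D3(BJ)/def2-SVP in the gas phase, in electronic energy, between the minima at the two ends of the path.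

The single points start with one functional on two basis sets. The first of them yields a barrier of 5.5 kcal/mol at M06-2X/6-311+G(d,p)//B3LYP-D3(BJ)/def2-SVP in the gas phase, in electronic energy, above the complex of the two partners. For the whole path it yields a reaction energy of -87.1 kcal/mol at M06-2X/6-311+G(d,p)//B3LYP-D3(BJ)/def2-SVP in the gas phase, in electronic energy, between the minima at the two ends of the path. Going from B3LYP-D3(BJ)/def2-SVP to M06-2X/6-311+G(d,p)//B3LYP-D3(BJ)/def2-SVP, in electronic energy in the gas phase, raises the barrier, counted from the complex of the two partners, by 1.3 kcal/mol.

Now the second basis set on that functional. This single point yields a barrier of 6.0 kcal/mol at M06-2X/6-31G(d)//B3LYP-D3(BJ)/def2-SVP in the gas phase, in electronic energy, above the complex of the two partners. Its value for the whole path is a reaction energy of -90.0 kcal/mol at M06-2X/6-31G(d)//B3LYP-D3(BJ)/def2-SVP in the gas phase, in electronic energy, between the minima at the two ends of the path. Going from B3LYP-D3(BJ)/def2-SVP to M06-2X/6-31G(d)//B3LYP-D3(BJ)/def2-SVP, in electronic energy in the gas phase, raises the barrier, counted from the complex of the two partners, by 1.8 kcal/mol.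

One further functional remains. Its single point yields a barrier of 3.1 kcal/mol at PBE0-D3(BJ)/def2-TZVP//B3LYP-D3(BJ)/def2-SVP in the gas phase, in electronic energy, above the complex of the two partners. The whole path then stands at a reaction energy of -92.3 kcal/mol at PBE0-D3(BJ)/def2-TZVP//B3LYP-D3(BJ)/def2-SVP in the gas phase, in electronic energy, between the minima at the two ends of the path. Going from B3LYP-D3(BJ)/def2-SVP to PBE0-D3(BJ)/def2-TZVP//B3LYP-D3(BJ)/def2-SVP, in electronic energy in the gas phase, lowers the barrier, counted from the complex of the two partners, by 1.1 kcal/mol.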